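Two bonds have to be made in `COB(OC)/[CH:5]=[CH:4]/[CH:3]=[CH2:7].FC[CH:6]=[O:9]>>COB(OC)[C@@H:5]1[CH:4]=[CH:3][CH2:7][C@@H:6](CF)[O:9]1`: C7-C6 forms and C5-O9 forms. No bond has to be broken outright; the drawing asks for changes of order instead. C6-O9 drops to a single bond, C7-C3 drops to a single bond, C4-C5 drops to a single bond, and C3-C4 rises to a double bond.

Let us read the ends of the chain. C7 is a bare methylene end. C5 carries a boron atom with two methoxy groups. In the other molecule C6 is the carbonyl carbon, with a fluoromethyl group on it, and O9 is its oxygen. C7 goes to the carbon and C5 goes to the oxygen, so a six-membered ring closes with O9 inside it, and the one remaining double bond of the ring lies between C3 and C4. In the product the boron group stands on C5 and the fluoromethyl group on C6, and both of these carbons are bonded to the ring oxygen. The step drawn here, read from left to right, is a hetero-Diels-Alder reaction of a diene with a heterodienophile.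

The calculation has a saddle point for this step, with the reacting atoms in a ring of six atoms, in the exo arrangement. It and the minima on both sides were optimised at B3LYP-D3(BJ)/def2-SVP, and every other level here is a single point on those geometries. That leaves questions for us. How far does each other level move the barrier from the value at the geometry's own level, and in which direction? How high does the barrier then stand at each level? What becomes of the reaction energy?

The setting, unless another is named: electronic energy, B3LYP-D3(BJ)/def2-SVP, the gas phase, with a barrier measured from the separated molecules. We go through the other levels one change at a time. We begin with the level that changes the basis set alone: set against B3LYP-D3(BJ)/def2-SVP, B3LYP-D3(BJ)/6-31G(d)//B3LYP-D3(BJ)/def2-SVP moves the barrier, counted from the separated molecules, by 0.5 kcal/mol: the two values count as about the same; both barriers are in electronic energy in the gas phase. Next we keep the basis set and take another functional: set against B3LYP-D3(BJ)/def2-SVP, PBE0-D3(BJ)/def2-SVP//B3LYP-D3(BJ)/def2-SVP lowers the barrier, counted from the separated molecules, by 1.4 kcal/mol; both barriers are in electronic energy in the gas phase. Two levels remain, and each changes functional and basis set at once. For one of them, set against B3LYP-D3(BJ)/def2-SVP, ωB97M-V/def2-TZVP//B3LYP-D3(BJ)/def2-SVP raises the barrier, counted from the separated molecules, by 7.2 kcal/mol; both barriers are in electronic energy in the gas phase. For the other, set against B3LYP-D3(BJ)/def2-SVP, ωB97X-D/def2-TZVP//B3LYP-D3(BJ)/def2-SVP raises the barrier, counted from the separated molecules, by 8.6 kcal/mol; both barriers are in electronic energy in the gas phase.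

Now the barriers themselves, level by level, in that same order. We start from a 15.5 kcal/mol barrier above the separated molecules, in electronic energy at B3LYP-D3(BJ)/def2-SVP in the gas phase. The change of basis set leaves us with a 15.0 kcal/mol barrier above the separated molecules, in electronic energy at B3LYP-D3(BJ)/6-31G(d)//B3LYP-D3(BJ)/def2-SVP in the gas phase. Our second functional brings a 14.1 kcal/mol barrier above the separated molecules, in electronic energy at PBE0-D3(BJ)/def2-SVP//B3LYP-D3(BJ)/def2-SVP in the gas phase. Beside it on the board we write a 22.7 kcal/mol barrier above the separated molecules, in electronic energy at ωB97M-V/def2-TZVP//B3LYP-D3(BJ)/def2-SVP in the gas phase. The column closes with a 24.1 kcal/mol barrier above the separated molecules, in electronic energy at ωB97X-D/def2-TZVP//B3LYP-D3(BJ)/def2-SVP in the gas phase.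

The other end of the path remains: where does the product lie relative to the reactants at each of these levels? We write the reaction energies in the same order, beginning with a reaction energy that comes to -26.5 kcal/mol between the separate, relaxed molecules of the two sides, in electronic energy at B3LYP-D3(BJ)/def2-SVP in the gas phase. For the change of basis set we note a reaction energy that comes to -25.7 kcal/mol between the separate, relaxed molecules of the two sides, in electronic energy at B3LYP-D3(BJ)/6-31G(d)//B3LYP-D3(BJ)/def2-SVP in the gas phase. The second functional gives a reaction energy that comes to -34.6 kcal/mol between the separate, relaxed molecules of the two sides, in electronic energy at PBE0-D3(BJ)/def2-SVP//B3LYP-D3(BJ)/def2-SVP in the gas phase. We add a reaction energy that comes to -25.7 kcal/mol between the separate, relaxed molecules of the two sides, in electronic energy at ωB97M-V/def2-TZVP//B3LYP-D3(BJ)/def2-SVP in the gas phase. Our list ends with a reaction energy that comes to -23.5 kcal/mol between the separate, relaxed molecules of the two sides, in electronic energy at ωB97X-D/def2-TZVP//B3LYP-D3(BJ)/def2-SVP in the gas phase.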